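Which groups sit on the reacting atoms can be read from the drawing: `O=c1o[cH:3][cH:9][cH:8][cH:2]1.CS(=O)(=O)/[CH:4]=[CH:7]/C>>CS(=O)(=O)[C@H:4]1[C@@H:2]2C(=O)O[C@@H:3]([CH:9]=[CH:8]2)[C@@H:7]1C`. In the ring, C2 stands next to the carbonyl carbon and C3 next to the ring oxygen. In the alkene, C4 bears the methylsulfonyl group and C7 bears the methyl group. Two bonds form, C2-C4 and C3-C7, and they join the two molecules into a bridged bicyclic lactone. In the product C4-C7 drops to a single bond and C8-C9 rises to a double bond.

The step drawn here, read from left to right, is a Diels-Alder reaction of a 2-pyrone with an alkene.

From the structures alone, the ring would be a reluctant partner. The forecaster reasoned that the ring would have to give up delocalization through its oxygen and its lactone carbonyl. It argued that this loss would make the ring a sluggish diene. The forecaster judged that the methylsulfonyl group on C4 would activate the alkene, and that the methyl group on C7 would partly cancel that activation. The forecaster expected a barrier above what a simple diene would show. For the overall energy, the forecaster reasoned that two new single bonds in place of two double bonds would make the step strongly downhill. It expected the bicyclic product and the lost delocalization to claw back a good part of that gain.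

How high the climb stands depends on the choice of energy, zero, level and medium. The setting, unless another is named: electronic energy, ωB97M-V/def2-TZVP//B3LYP-D3(BJ)/def2-SVP, the gas phase, with a barrier measured from the separated molecules. The calculation arrives at an 18.8 kcal/mol barrier at ωB97M-V/def2-TZVP//B3LYP-D3(BJ)/def2-SVP in the gas phase, in electronic energy, above the separated molecules. The blind forecast of 26.0 kcal/mol for the barrier in electronic energy above the separated molecules at ωB97M-V/def2-TZVP//B3LYP-D3(BJ)/def2-SVP in the gas phase was 7.2 kcal/mol too high.

The next question is where the count begins. The two molecules can also meet in a complex, and this minimum offers a second zero. The same saddle point then carries a 27.1 kcal/mol barrier at ωB97M-V/def2-TZVP//B3LYP-D3(BJ)/def2-SVP in the gas phase, in electronic energy, above the complex of the two partners. The level that supplied the geometries has its own gap between the two zeros. Counted from the complex of the two partners the barrier in electronic energy at B3LYP-D3(BJ)/def2-SVP in the gas phase is 12.6 kcal/mol higher than counted from the separated molecules. One caution: in a basis of this size each partner borrows the other's basis functions once the two are close, which lowers the complex and the transition state by a few kcal/mol against the separated molecules (basis-set superposition).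

A separate question is what happens when the structures stay fixed and only the energy evaluation is changed. The barrier in electronic energy above the separated molecules in the gas phase, always with the saddle point and the minima on both sides as optimised at B3LYP-D3(BJ)/def2-SVP, comes to 11.5 kcal/mol at B3LYP-D3(BJ)/def2-SVP, 18.7 kcal/mol at B3LYP-D3(BJ)/def2-TZVP, 15.0 kcal/mol at M06-2X/6-311+G(d,p), 15.2 kcal/mol at PBE0-D3(BJ)/def2-TZVP and 18.8 kcal/mol at ωB97M-V/def2-TZVP. Each of the following shifts starts from the level of the geometries. First, going from B3LYP-D3(BJ)/def2-SVP to B3LYP-D3(BJ)/def2-TZVP//B3LYP-D3(BJ)/def2-SVP, in electronic energy in the gas phase, raises the barrier, counted from the separated molecules, by 7.2 kcal/mol. Likewise, going from B3LYP-D3(BJ)/def2-SVP to M06-2X/6-311+G(d,p)//B3LYP-D3(BJ)/def2-SVP, in electronic energy in the gas phase, raises the barrier, counted from the separated molecules, by 3.5 kcal/mol. Finally, going from B3LYP-D3(BJ)/def2-SVP to PBE0-D3(BJ)/def2-TZVP//B3LYP-D3(BJ)/def2-SVP, in electronic energy in the gas phase, raises the barrier, counted from the separated molecules, by 3.7 kcal/mol.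

What remains is where the step leads, and here too the zero has to be named. The path shows a -21.7 kcal/mol reaction energy at ωB97M-V/def2-TZVP//B3LYP-D3(BJ)/def2-SVP in the gas phase, in electronic energy, between the minima at the two ends of the path. The same path also shows a -16.2 kcal/mol reaction energy at B3LYP-D3(BJ)/def2-SVP in the gas phase, in electronic energy, between the minima at the two ends of the path. The two sides show a -30.8 kcal/mol reaction energy at ωB97M-V/def2-TZVP//B3LYP-D3(BJ)/def2-SVP in the gas phase, in electronic energy, between the separate, relaxed molecules of the two sides. The blind forecast of -22.0 kcal/mol for the reaction energy in electronic energy between the separate, relaxed molecules of the two sides at ωB97M-V/def2-TZVP//B3LYP-D3(BJ)/def2-SVP in the gas phase was 8.8 kcal/mol too high.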